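Which bonds have to be made and broken in `O=[N+]([O-])c1ccc([C:5]#[C:6][CH2:2][O:1][CH:3]=[CH2:9])cc1>>O=[N+]([O-])c1ccc([C:5]([CH2:9][CH:3]=[O:1])=[C:6]=[CH2:2])cc1`, and what margin do I keep on a further step of this kind?

Let us take it slowly, starting with the two bonds you ask about: C9-C5 forms and O1-C2 breaks.

As drawn, from left to right, this step is a propargyl Claisen-type [3,3]-sigmatropic rearrangement to an allene.

On the left stands an ether. Its oxygen, O1, carries two different carbon arms. One arm is the vinyl group, in which C3 is bonded to O1 and holds one hydrogen, while C9 is the outer carbon with two hydrogens. The other arm starts at the methylene carbon C2, which is bonded to the alkyne carbon C6. The triple bond joins C6 to C5, and C5 bears a benzene ring with a nitro group para to the alkyne. Read along the chain C9, C3, O1, C2, C6, C5 and you count six atoms, with the atoms of the new bond at its two ends and the breaking bond in its middle.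

On the right stands an allene that is also an aldehyde. C5 carries the benzene ring and the methylene carbon C9, and C9 links C5 to the aldehyde carbon C3, which keeps its one hydrogen. C2 is the outer carbon of the allene, a methylene group with two hydrogens, and C6 stands between C2 and C5.

In the drawing, C3-O1 rises to a double bond and C9-C3 drops to a single bond. C2-C6 rises to a double bond as well. C6-C5, a triple bond on the left, is a double bond on the right.

A reaction energy is the difference between the reactant and the product, each at its lowest located minimum; the comparison is of electronic energies in the gas phase; one set of geometries, optimised at B3LYP-D3(BJ)/def2-SVP, serves both levels.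

For this step the calculation gives a reaction energy of -17.4 kcal/mol at M06-2X/def2-TZVP and of -20.7 kcal/mol at ωB97M-V/def2-TZVP: the reaction energy shifts by -3.3 kcal/mol.

Among the 197 steps counted for this class, the same change of level shifts the reaction energy by -3.1 kcal/mol in the median, by -3.8 kcal/mol to -2.7 kcal/mol in eight of ten; among those counted, this step lies inside that span.

For a further step in this class, take 3.1 kcal/mol off its reaction energy at M06-2X/def2-TZVP to estimate the one at ωB97M-V/def2-TZVP, usually to within 0.7 kcal/mol, that span's farthest reach from its median; what the margin covers is the shift's spread among the counted steps, not the error of either level.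

This step by the rule: -17.4 kcal/mol less 3.1 kcal/mol comes to -20.5 kcal/mol, where ωB97M-V/def2-TZVP gives -20.7 kcal/mol, a gap of 0.2 kcal/mol, inside the margin.

How often such an estimate holds was counted on some computed cases of the class; for further cases it may hold less often.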